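Take the structures as drawn, and start with what sits on the reacting atoms: `COC(OC)/[C:2]([CH-:9][N+:3]#[C:4]C)=[N:7]\C>>COC(OC)[c:2]1[cH:9][n:3][c:4](C)[n:7]1C`. The step drawn here, read from left to right, is a ring closure of a C-imidoyl nitrile ylide to an imidazole.

What do you find on each of these atoms? C4 carries a methyl group and is joined to N3 by a triple bond. N3 bears the positive formal charge, and its other neighbour is C9. C9 carries one hydrogen and the negative formal charge, and it links N3 to C2. C2 carries the dimethoxymethyl group and holds N7 by a double bond. N7 carries a methyl group. And what sits next to C2? The carbon of that group bears one hydrogen and two methoxy groups, and these appear unchanged on both sides of the reaction, as do the two methyl groups.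

How many molecules take part? Just one. The five atoms N7, C2, C9, N3 and C4 form an open chain, and its two ends, N7 and C4, belong to the same reactant, a neutral molecule that holds both formal charges on neighbouring atoms.

Which bond has to form? C4-N7 forms, and it is the one new bond of the step. Which bonds change beyond that one? Three that already exist. C2-N7 drops to a single bond. C9-C2 rises to a double bond. C4-N3, triple in the reactant, drops to a double bond. No bond breaks.

What is new in the product? A five-membered ring of C2, C9, N3, C4 and N7, closed by C4-N7, with no formal charge on any atom. This imidazole ring bears the dimethoxymethyl group on C2, a hydrogen on C9, methyl groups on C4 and N7, and no substituent on N3.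

B3LYP-D3(BJ)/def2-SVP for energies, geometries and harmonic frequencies alike, an ideal gas at 298.15 K and 1 atm; in this class one molecule passes through the saddle point, and barriers count from the reactant at its lowest located minimum. From electronic to Gibbs free energy a barrier adds three changes: zero-point energy, thermal enthalpy, and entropy times minus the temperature. In electronic energy 1.4 kcal/mol, in free energy 2.0 kcal/mol: this reaction's correction comes to +0.6 kcal/mol. One molecule keeps its translation and nearly all its rotation: the entropy term alone comes to +1.3 kcal/mol. 43 reactions of the class are counted: their median correction is +0.7 kcal/mol, and four of five run from +0.2 kcal/mol to +1.1 kcal/mol; here it lies inside that range. Among these reactions a correction of +0.7 kcal/mol brought the electronic barrier to the one in free energy, within a margin of 0.5 kcal/mol, in at least four cases in five. 1.4 kcal/mol plus 0.7 kcal/mol makes 2.1 kcal/mol; computed: 2.0 kcal/mol; the gap, 0.1 kcal/mol, lies inside the margin.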